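The same two molecules, `C[C:4](C#N)=[N+:5]=[N-:8]` and `Cl[C:3]#[CH:6]`, can join in two orientations, and the fork lies in which alkyne carbon meets which end of the diazo unit. In the diazo compound, C4 bears a methyl group and a cyano group and is joined to N5, which is joined to the terminal N8. In the alkyne, C3 carries the chlorine atom and C6 carries a hydrogen atom.

On the substituted carbon at nitrogen path, C4-C6 forms and N8-C3 forms, and the product is `C[C@@:4]1(C#N)[N:5]=[N:8][C:3](Cl)=[CH:6]1`, with the chlorine-bearing carbon next to the ring nitrogen N8. On the substituted carbon at carbon path, C4-C3 forms and N8-C6 forms, and the product is `C[C@:4]1(C#N)[N:5]=[N:8][CH:6]=[C:3]1Cl`, with the chlorine-bearing carbon next to the quaternary carbon C4. Either way two bonds form and none breaks, the product is a five-membered ring, and C4 becomes a stereocentre with four different neighbours. In both products the alkyne triple bond is drawn as a double bond, and the carbon-nitrogen double bond at C4 is drawn as a single bond.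

Three questions are open. How long are the two new bonds at each saddle point? How high is each barrier from the common starting point? How do the two products compare in energy?

The geometries come before the energies. In each transition state the reacting atoms form a ring of five atoms. The optimised saddle point of the substituted carbon at nitrogen path has 2.27 Å for C4-C6 and 2.30 Å for N8-C3 at the transition state of the substituted carbon at nitrogen path. Its rival shows 2.29 Å for C4-C3 and 2.28 Å for N8-C6 at the transition state of the substituted carbon at carbon path. How far have the bonds changed at these points? On the measure used, the bond orders are of Wiberg's kind, in the IAO basis, at B3LYP-D3(BJ)/def2-SVP. By that measure, the two paths are about the same in the mean share of their change in bond order that the two forming bonds have made and the synchronicity, all at the transition state. As for the place of the saddle points along the way, the transition state is early in both paths.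

Now the energies, with the convention stated once: what follows is electronic energy at ωB97M-V/def2-TZVP on geometries from B3LYP-D3(BJ)/def2-SVP in the gas phase wherever nothing else is named, with each barrier counted from the separated molecules. For the heights of the two saddle points, the calculation finds that the barrier in electronic energy above the separated molecules at ωB97M-V/def2-TZVP//B3LYP-D3(BJ)/def2-SVP in the gas phase on the substituted carbon at carbon path, 16.7 kcal/mol, and that on the substituted carbon at nitrogen path, 17.2 kcal/mol, are about the same. Stated as a gap, the barrier in electronic energy above the separated molecules at ωB97M-V/def2-TZVP//B3LYP-D3(BJ)/def2-SVP in the gas phase of the substituted carbon at nitrogen path and that of the substituted carbon at carbon path lie 0.5 kcal/mol apart, which counts as about the same. On the product side, the reaction energy in electronic energy between the separate, relaxed molecules of the two sides at ωB97M-V/def2-TZVP//B3LYP-D3(BJ)/def2-SVP in the gas phase on the substituted carbon at carbon path, -56.3 kcal/mol, and that on the substituted carbon at nitrogen path, -56.7 kcal/mol, are about the same.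

What does the level of the geometries itself give for the same two barriers? There, the barrier in electronic energy above the separated molecules at B3LYP-D3(BJ)/def2-SVP in the gas phase on the substituted carbon at carbon path, 13.0 kcal/mol, is lower than that on the substituted carbon at nitrogen path, 14.3 kcal/mol. The two comparisons of barriers stand side by side for the reader to weigh. On the question of the fork, the substituted carbon at carbon path and the substituted carbon at nitrogen path lie too close to name a winner.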